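Read the groups off this drawing with me: `N#CC[C:2](COC/[CH:5]=[CH:9]/[CH:1]=[CH2:6])=[CH2:7]>>N#CC[C@:2]12COC[C@H:5]1[CH:9]=[CH:1][CH2:6][CH2:7]2`. What sits on C2? Besides its double bond to C7 it carries two groups: a methylene bearing the cyano group, and a methylene that leads to the ether oxygen. What about C7? It is a bare methylene end with nothing attached. From the oxygen a further methylene runs on to C5, and C5 is where the chain of double bonds starts. Follow that chain: C5 is doubly bonded to C9, C9 singly to C1, and C1 doubly to C6, which is again a methylene end. So you have a diene running from C5 to C6 and an alkene between C2 and C7, held in one molecule by a tether of three atoms: methylene, oxygen, methylene.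

Which atoms meet? Look at the product, `N#CC[C@@:2]12[CH2:7][CH2:6][CH:1]=[CH:9][C@@H:5]1COC2`. C5-C2 forms and C6-C7 forms, so each end of the diene takes one end of the alkene. How many rings do you get? C5-C2 closes a five-membered ring with the tether: C2, methylene, oxygen, methylene, C5. C6-C7 closes a six-membered ring: C5, C9, C1, C6, C7, C2. The two rings share the bond between C2 and C5. And the double bonds? C1-C9 rises to a double bond, while C6-C1, C9-C5 and C7-C2 each drop to a single bond. C2 now has four carbon neighbours, and C5 keeps one hydrogen. What does this one step cost you?

Each number in a solvent rests on single points at the gas-phase geometries, in electronic energy at B3LYP-D3(BJ)/def2-SVP, and is set against the gas phase; the barrier is counted from the minimum at the reactant end of the path; up to 0.5 kcal/mol counts as about the same. For this step the calculation finds a barrier of 18.0 kcal/mol in the gas phase. In the conductor-like model acetonitrile raises the barrier by 0.4 kcal/mol and toluene raises it by 0.2 kcal/mol: both count as about the same as in the gas phase. In SMD acetonitrile raises the barrier by 0.3 kcal/mol and toluene leaves it unchanged to the tenth of a kcal/mol: both count as about the same as in the gas phase. For each solvent the two continuum models, the conductor-like one and SMD, give barriers within 0.5 kcal/mol of each other. The charges are IAO charges. As drawn, the labelled atoms are C5, C9, C1 and C6 of the diene and C2 and C7 of the alkene: C6-C7 and C5-C2 form, C1-C9 rises to a double bond, and C6-C1, C9-C5 and C7-C2 each drop to a single bond. The labelled atoms bear about as much charge, whatever its sign, at the transition state as at the reactant end of the path. Of every 100 steps computed alike whose labelled atoms bear about as much charge, signs aside, at the transition state, acetonitrile in the conductor-like model lowers the barrier in 51, leaves it about the same in 33 and raises it in 16: this step is one of the 33 with about the same barrier; in SMD acetonitrile leaves this step's barrier about the same.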